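Draw the two molecules and look at their reacting ends. The azide `Fc1ccc([N:8]=[N+:5]=[N-:7])cc1` has a chain of three nitrogens: N8 is bonded to a phenyl ring with fluorine para to it, N5 stands in the middle with the formal plus charge, and N7 ends the chain with the formal minus charge and carries no group. The alkyne `c1cncc(C[C:2]#[CH:9])c1` has C9 at its open end, bearing its hydrogen, while C2 bears a methylene group that leads to a pyridine ring.

Each end of the azide can meet either end of the triple bond, and either way a five-membered ring with three nitrogens in a row results. Along the substituted carbon at substituted nitrogen path, drawn as `Fc1ccc([N:8]=[N+:5]=[N-:7])cc1.c1cncc(C[C:2]#[CH:9])c1>>Fc1ccc(-[n:8]2[n:5][n:7][cH:9][c:2]2Cc2cccnc2)cc1`, N8-C2 and N7-C9 form. Its product is `Fc1ccc(-[n:8]2[n:5][n:7][cH:9][c:2]2Cc2cccnc2)cc1`, where the aryl-bearing N8 stands next to C2 and its pyridylmethyl group. The substituted carbon at terminal nitrogen path, drawn as `Fc1ccc([N:8]=[N+:5]=[N-:7])cc1.c1cncc(C[C:2]#[CH:9])c1>>Fc1ccc(-[n:8]2[n:5][n:7][c:2](Cc3cccnc3)[cH:9]2)cc1`, forms N8-C9 and N7-C2. Its product is `Fc1ccc(-[n:8]2[cH:9][c:2](Cc3cccnc3)[n:7][n:5]2)cc1`, where N8 stands next to C9 and its hydrogen, and C2 stands next to N7.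

From these structures the forecaster reasoned that the alkyne would be only mildly polarised. It expected C9 to be the more nucleophilic end and C2 the more electrophilic one. The forecaster thought that N8 would be the better donor end and N7 the better acceptor. It mistakenly concluded that matching donor to acceptor would pair N8 with C9 and N7 with C2, though its own ordering of the ends pairs N8 with C2 and N7 with C9. The fluorophenyl group should leave that ordering alone. The forecaster argued that the aryl ring would be pushed against the pyridylmethyl group on the path that brings N8 to C2. The forecaster expected that the substituted carbon at terminal nitrogen path would win, with polarisation and that push both adding to the gap.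

Unless the sentence names something else, read every energy as electronic energy at ωB97M-V/def2-TZVP on geometries from B3LYP-D3(BJ)/def2-SVP in the gas phase and every barrier as measured from the separated molecules. As for the order of the two paths, the blind forecast that the substituted carbon at terminal nitrogen path would have the lower barrier does not hold: the barrier in electronic energy above the separated molecules at ωB97M-V/def2-TZVP//B3LYP-D3(BJ)/def2-SVP in the gas phase on the substituted carbon at substituted nitrogen path, 17.5 kcal/mol, is lower than that on the substituted carbon at terminal nitrogen path, 20.2 kcal/mol. The blind forecast of 1.3 kcal/mol for the gap by which the substituted carbon at terminal nitrogen path would lie below the other, both barriers taken in electronic energy above the separated molecules at ωB97M-V/def2-TZVP//B3LYP-D3(BJ)/def2-SVP in the gas phase, came out 4.0 kcal/mol too large. The substituted carbon at substituted nitrogen path is favoured over the substituted carbon at terminal nitrogen path, of the paths computed. Between the two, the barrier in electronic energy above the separated molecules at ωB97M-V/def2-TZVP//B3LYP-D3(BJ)/def2-SVP in the gas phase of the substituted carbon at terminal nitrogen path lies 2.7 kcal/mol above that of the substituted carbon at substituted nitrogen path.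

How far has each ring closed at its transition state? Bond orders are Wiberg bond orders in the IAO basis, at B3LYP-D3(BJ)/def2-SVP. On the substituted carbon at substituted nitrogen path, the optimised structure has 2.24 Å for N8-C2 and 2.11 Å for N7-C9 at the transition state of the substituted carbon at substituted nitrogen path. In that structure the two forming bonds have made 23% of their change in bond order on average. The same ring shows a synchronicity of 0.90 at the transition state of the substituted carbon at substituted nitrogen path. At the transition state of the substituted carbon at substituted nitrogen path, N7-C9 and N8-C2 are about equally far along.

Turning to the substituted carbon at terminal nitrogen path, the new bonds stand at 2.20 Å for N8-C9 and 2.16 Å for N7-C2 at the transition state of the substituted carbon at terminal nitrogen path. In this ring the two forming bonds have made 22% of their change in bond order on average. Its structure comes with a synchronicity of 0.98 at the transition state of the substituted carbon at terminal nitrogen path. At the transition state of the substituted carbon at terminal nitrogen path, N7-C2 and N8-C9 are about equally far along.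

Now put the two rings side by side. On the share of bond change, the mean share of their change in bond order that the two forming bonds have made at the transition state of the substituted carbon at substituted nitrogen path, 23%, and that at the transition state of the substituted carbon at terminal nitrogen path, 22%, are about the same. On the evenness of the two new bonds, the synchronicity at the transition state of the substituted carbon at substituted nitrogen path, 0.90, is smaller than that at the transition state of the substituted carbon at terminal nitrogen path, 0.98. For the position along the reaction, the transition state is early in both paths.

The two products hold the same ring and differ in which ring carbon carries the pyridylmethyl group. For these finished rings, the reaction energy in electronic energy between the separate, relaxed molecules of the two sides at ωB97M-V/def2-TZVP//B3LYP-D3(BJ)/def2-SVP in the gas phase on the substituted carbon at substituted nitrogen path, -73.4 kcal/mol, and that on the substituted carbon at terminal nitrogen path, -73.0 kcal/mol, are about the same. A second pair of barriers remains to be read: the barrier in electronic energy above the separated molecules at B3LYP-D3(BJ)/def2-SVP in the gas phase on the substituted carbon at terminal nitrogen path, 14.5 kcal/mol, is higher than that on the substituted carbon at substituted nitrogen path, 10.9 kcal/mol.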